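`O=[C:2]1[CH2:8][C:7](c2ccccc2Cl)=[C:5](C(F)(F)F)[CH2:4][O:3]1`

I start with the ring and walk around it. C2, O3, C4, C5, C7 and C8 make six ring atoms. C2 carries the carbonyl oxygen and is bonded to O3, so C2 and O3 belong to a cyclic ester group. C4 is a methylene carbon between O3 and C5. C8 is a methylene carbon between C2 and C7. C5 carries the trifluoromethyl group. C7 carries a phenyl ring with a chlorine on the carbon next to the point of attachment. C5 and C7 share the one double bond of the ring.

Now I write the step down: `O=[C:2]1[CH2:8][C:7](c2ccccc2Cl)=[C:5](C(F)(F)F)[CH2:4][O:3]1>>O=[C:2]=[O:3].FC(F)(F)[C:5]([C:7](c1ccccc1Cl)=[CH2:8])=[CH2:4]`

The step drawn here, read from left to right, is a retro-hetero-Diels-Alder loss of carbon dioxide from a 3,6-dihydro-2-pyranone to a diene.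

I go through the bond list one bond at a time. C8-C2 breaks. C4-O3 breaks. Those are the two ring bonds that join the ester group to the carbon chain, so C2 leaves with both its oxygens. O3-C2 rises to a double bond. C8-C7 rises to a double bond. C5-C4 rises to a double bond. C7-C5 drops to a single bond. That leaves a chain of four carbons, C4, C5, C7 and C8. C4 and C8 are now its methylene ends. The trifluoromethyl group stays on C5 and the chlorinated phenyl ring stays on C7, so both substituents sit on the inner carbons of the chain.

That gives me my questions. How high is the pass? Where on the path does the transition state lie? Do C8-C2 and C4-O3 change together, or one after the other?

I fix my terms next. The level is B3LYP-D3(BJ)/def2-SVP in the gas phase and the energies are given in electronic energy, unless something else is named; a barrier is counted from the minimum at the reactant end of the path. Bond orders are Wiberg bond orders in the IAO basis.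

I take the two breaking bonds and look at them on the way up the path. 23% into the stretch of the path in which the bonds change, the electronic energy at B3LYP-D3(BJ)/def2-SVP in the gas phase stands at 29.1 kcal/mol above the minimum at the reactant end of the path; C8-C2 is 1.57 Å long (bond order 0.88), C4-O3 is 1.85 Å long (0.69).

Now I go to the top of the pass. How high is it? The calculation gives a barrier in electronic energy above the minimum at the reactant end of the path at B3LYP-D3(BJ)/def2-SVP in the gas phase that comes to 40.6 kcal/mol. Beside it I place a barrier in electronic energy above the minimum at the reactant end of the path at ωB97M-V/def2-TZVP//B3LYP-D3(BJ)/def2-SVP in the gas phase that comes to 45.9 kcal/mol.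

Where does that top sit? The transition state comes at 51% of the stretch of the path in which the bonds change. I commit to that position and name it: judged by how far the bond changes have come, the transition state is central. How many stages do I have to follow? The path has a single stage.

Now the order of the two breaking bonds. Which one moves ahead? Along the path C8-C2 lags behind C4-O3. I want that in numbers for each bond. C4-O3 reaches half of its change at 40% of the stretch of the path in which the bonds change, and C8-C2 reaches half of its change at 59% of that stretch.

I go past the top and look at the same two bonds again. 76% into the stretch of the path in which the bonds change, the electronic energy at B3LYP-D3(BJ)/def2-SVP in the gas phase stands at 31.3 kcal/mol above the minimum at the reactant end of the path; C8-C2 is 2.08 Å long (bond order 0.24), C4-O3 is 2.32 Å long (0.08). The point at 76% of that stretch is not the path's end: its energy stands 32.9 kcal/mol above the minimum at the product end of the path. The step as a whole carries a reaction energy in electronic energy between the minima at the two ends of the path at B3LYP-D3(BJ)/def2-SVP in the gas phase that comes to -1.6 kcal/mol.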